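`[H]/N=[C:5](\N)[NH:9][C:3](N)=[O:1]`

Both carbons at the reacting centre carry an amino group, and one nitrogen, N9, bridges them: `[H]/N=[C:5](\N)[NH:9][C:3](N)=[O:1]>>[H]/N=[C:5](\N)[O:1]/[C:3](N)=[N:9]/[H]`. The steps classed with this one are steps that start from one molecule, taken from two public data sets and computed anew; they share one pattern of bonds with it: a carbon-oxygen bond forms, a carbon-nitrogen bond breaks, a carbon-nitrogen single bond becomes a double bond and a carbon-oxygen double bond becomes a single bond. Membership goes by the changing bonds and by which of them share an atom, not by what else the molecule bears; the largest member has 10 non-hydrogen atoms.

The starting molecule is one open chain, and N9 in its middle bears one hydrogen. The left half is a guanidine unit, with C5 bearing three nitrogens, and the right half is a urea unit, with C3 bearing two nitrogens and O1; N9 belongs to both. C5 also carries an imine group, and C3 is the carbon of a carbonyl group whose double bond goes to O1. The new bond C5-O1 forms between the oxygen of that carbonyl group and the carbon of the guanidine unit, and N9-C5 breaks. N9-C3 rises to a double bond, and C3-O1 drops to a single bond. At the saddle point, C5, N9, C3 and O1 form a ring of four atoms. The product is an isomer of the starting molecule with O1 as its new bridge: C5 now bears O1, its imine group and its amino group, and C3 bears O1, its amino group and a double bond to N9.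

The geometries come from B3LYP-D3(BJ)/def2-SVP; the barriers, electronic energies in the gas phase, count from the minimum at the reactant end of the path. At B3LYP/def2-SVP this step's barrier is 66.8 kcal/mol, at B3LYP-D3(BJ)/def2-SVP 66.9 kcal/mol: a move by +0.1 kcal/mol. The class's own record, 122 steps computed alike: a median move of +0.3 kcal/mol, eight of ten from -0.5 kcal/mol to +1.0 kcal/mol: this step lies inside that span. The class's median move is small, +0.3 kcal/mol, so it is the allowance that counts; take the barrier at B3LYP/def2-SVP of a next step computed alike and add the median of its class; the barrier at B3LYP-D3(BJ)/def2-SVP should lie within 0.8 kcal/mol of that: eight of ten or more of the counted steps lay inside. With nothing added this step's barriers at B3LYP/def2-SVP and at B3LYP-D3(BJ)/def2-SVP lie 0.1 kcal/mol apart; once the median is added the distance is 0.2 kcal/mol (the sum: 67.1 kcal/mol): within the allowance; on this step the median added makes the miss larger, not smaller. This step is one of the 122 steps counted.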